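On seeing the structures, the forecaster thought of a shift of the methoxy oxygen from one end of a three-carbon unit to the other. The reactant is `C/C=C(/C)C(=O)OC`, with labels `C[O:7][C:6](=O)/[C:2](C)=[CH:5]\C`, and the product is `C[O:7][CH:5](C)[C:2](C)=[C:6]=O`. As drawn, O7 carries a methyl group and is bonded to the carbonyl carbon C6; C6 is bonded to C2, which bears a methyl group and is doubly bonded to C5; C5 bears a hydrogen and a methyl group. In the step the C5-O7 bond forms and the C6-O7 bond breaks. The drawn double bond moves as well: C2-C5 drops to a single bond, and C6-C2 rises to a double bond. The reacting atoms O7, C6, C2 and C5 make up a ring of four atoms at the transition state.

The forecaster reasoned that the methyl groups on C2 and C5 would give the shift no real help. It reasoned that the stabilization of the conjugated ester would be destroyed on the way to the product. The ketene and ether of the product were expected to be much less stabilized than the starting ester, so the forecaster judged the step to be clearly uphill. From an uphill step the forecaster inferred that the transition state would lie close to the product side. The forecaster argued that a shift of this kind over three carbons should be electronically unfavourable, that the four-membered ring would cost energy, and that C6 would have to pass through a nearly linear arrangement. With no catalyst at hand, the forecaster expected a very high barrier. For the geometry the forecaster pictured O7 bridging the two carbons at roughly equal distances. It reasoned that the forming bond should be further along in such a transition state, so O7 was expected to stand slightly closer to C5 than to C6. Both distances were expected to exceed a normal single bond between carbon and oxygen.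

The calculation starts from the geometry. The ester bond begins with C6-O7 at 1.35 Å at the reactant end of the path, and the new ether bond ends with C5-O7 at 1.42 Å at the product end of the path. Between these ends the saddle point shows C5-O7 at 1.86 Å and C6-O7 at 1.60 Å at the transition state, and it carries a single imaginary frequency of 580i cm-1. On the motion along that mode, of the stretching of the two forming and breaking bonds in the imaginary mode, C5-O7 makes up 84%. As for the course of the path, along the path the bonds change in one stage.

How far has each bond changed at the saddle point? For this question the bond orders are of Wiberg's kind, in the IAO basis and the charges are IAO charges, at B3LYP-D3(BJ)/def2-SVP. The calculation gives a C5-O7 bond order of 0.49 at the transition state and a C6-O7 bond order of 0.65. In terms of progress, C5-O7 stands at 50% of its change in bond order, and C6-O7 stands at 40% of its change in bond order. The carbon frame shows a C2-C5 bond order of 1.21 and a C6-C2 bond order of 1.35. The calculation also gives a synchronicity of 0.89 at the transition state. The charge on the carbon that receives the oxygen goes from -0.09 e on C5 at the reactant end of the path to 0.13 e on C5 at the transition state.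

How high does the path go? For the energies, what follows is electronic energy at ωB97M-V/def2-TZVP on geometries from B3LYP-D3(BJ)/def2-SVP in the gas phase wherever nothing else is named, with each barrier counted from the minimum at the reactant end of the path. The calculation gives a barrier of 64.6 kcal/mol in electronic energy above the minimum at the reactant end of the path at ωB97M-V/def2-TZVP//B3LYP-D3(BJ)/def2-SVP in the gas phase. Between the two minima it gives a reaction energy of 26.6 kcal/mol in electronic energy between the minima at the two ends of the path at ωB97M-V/def2-TZVP//B3LYP-D3(BJ)/def2-SVP in the gas phase.

The verdicts can now be taken item by item. On the barrier: the blind forecast of 58.0 kcal/mol for the barrier in electronic energy above the minimum at the reactant end of the path at ωB97M-V/def2-TZVP//B3LYP-D3(BJ)/def2-SVP in the gas phase came out 6.6 kcal/mol too low. On the position of the saddle point: the blind forecast that the transition state would be late does not hold: the saddle point is central. On the forming bond: the blind forecast of 1.90 Å for C5-O7 at the transition state came out 0.04 Å too long, which counts as a hit. On the breaking bond: the forecast of 1.98 Å for C6-O7 came out 0.38 Å too long.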